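The groups next to the metal come first, and this step holds them: `[Pd:5]([C@H:6](C(OC)=O)[CH2:1]c1cc(cc(Cl)c1C(OCc1csc(N)n1)=O)Cl)([Br:4])<-[C:2]1N(C(C)C)C=CN1C(C)C>>[PdH:5]<-1([Br:4])(<-[C:2]2N(C(C)C)C=CN2C(C)C)<-[CH:6](=[CH:1]1c1c(C(OCc2csc(n2)N)=O)c(Cl)cc(c1)Cl)C(=O)OC` The ligands of Pd5 at the start include a diisopropyl imidazolylidene carbene and bromide. The third neighbour, C6, carries a methyl ester, and C1 beside it carries an aryl ring with chlorine atoms and an ester of an aminothiazolylmethyl group. OrbMol v2 (a neural network potential) gave both energies and geometries. Arrows mark ligand atoms that lend electrons to the metal, and arrows from neighbouring carbons stand together for one side-on hold. Though it is not drawn, at the start H1 and C1 are already held by Pd5, an agostic contact. The step is the loss of a beta hydrogen from a palladium alkyl to the metal. As drawn, Pd5-H1 forms, and C1-H1 breaks; C1 joins Pd5 as part of the bound alkene. The bound alkene ends with its two groups on opposite sides of the double bond. At the start C6 stands across Pd5 from C2, at the end the former H1 from Br4; rearranged forms were not computed.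

The forecast saw the drawing, the kind of step and a note on the starting form, and no number. The forecaster reasoned that much of the price of opening a site on the metal had already been paid, leaving H1 only to slide from carbon onto palladium within a planar arrangement, and it looked for a small barrier. It judged the strongly donating carbene to make Pd5 rich enough in electrons to accept the hydrogen and feed the forming alkene. The ester on C6 seemed to make that alkene a good acceptor, while the aryl group on C1 seemed to weaken the C1-H1 bond. Against this it set a chlorine that it mistakenly took to be ortho (both chlorines are meta to the ring carbon bearing C1) and the bulky ester on that ring, which it thought would crowd the metal and hold the alkene less comfortably. Recalling that agostic and alkene-hydride forms tend to lie near each other in energy, it placed the end slightly uphill. It also pictured a late saddle point, with the new bond to the metal almost complete and the old bond to carbon well stretched.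

How far has the hydrogen travelled at the saddle point? In the first minimum C1-H1 is 1.22 Å, at the transition state 1.67 Å. The guess for C1-H1 in the transition structure, 1.42 Å, turned out 0.25 Å too short. Pd5-H1 goes from 1.56 Å at the saddle to 1.54 Å in the second minimum. The guess for Pd5-H1 at the transition state, 1.62 Å, proved 0.06 Å too long. Which other bonds follow the transfer? In the first minimum Pd5-C1 is 2.26 Å, at the saddle point 2.21 Å. In the first minimum Pd5-C6 is 2.05 Å, at the transition state 2.13 Å, in the second minimum 2.24 Å. C6-C1 runs from 1.48 Å through 1.41 Å at the transition state to 1.37 Å. Pd5-C2 runs from 2.06 Å through 2.03 Å at the transition state to 2.00 Å. Pd5-Br4 runs from 2.43 Å in the first minimum to 2.49 Å at the transition state and to 2.55 Å in the second minimum.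

OrbMol v2 aims to copy ωB97M-V/def2-TZVPD, and a small network trained at that level on similar steps corrected its electronic energies. The electronic energies include no zero-point energy, while a hydrogen moves in this step. Barriers start from the starting minimum, as gas-phase electronic energy. The path then needs a climb of 2.7 kcal/mol to the saddle point. A single initial conformer stands behind the barrier. For the barrier the guess came to 6.0 kcal/mol, 3.3 kcal/mol too high. Where does the step finish? The end lies 1.5 kcal/mol below the start. The forecast of 3.0 kcal/mol for the end minus the start was 4.5 kcal/mol too high. One barrier of the step, forward or back, lies near the method's error. The other steps of the cycle were not calculated.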